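`C1C[CH:6]([C:9](=[O:8])[N-:2][Cl:3])C1`

Notes to self on the anion, structure first. N2 carries the formal negative charge and also the chlorine, Cl3. Next to it stands the carbonyl carbon C9, with O8 as its oxygen. C9 in turn hangs on C6, which is a member of a saturated carbon ring. That ring has four carbons, and it is drawn whole on both sides of the arrow.

The step as drawn: `C1C[CH:6]([C:9](=[O:8])[N-:2][Cl:3])C1>>C1C[CH:6]([N:2]=[C:9]=[O:8])C1.[Cl-:3]`

The step drawn here, read from left to right, is a Hofmann rearrangement of an N-haloamide anion to an isocyanate and a halide ion.

Comparing the two sides, C6-N2 forms, C6-C9 breaks and N2-Cl3 breaks. C9-N2 rises to a double bond. On the right, the chlorine stands alone as chloride.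

Now the reasoning from structures alone. The forecaster pictured one shift of C6 from C9 to N2, with chloride leaving as C6 arrives. The forecaster reasoned that the lone pair on the anionic nitrogen would push chloride out. The forecaster judged the secondary ring carbon a reasonably good migrator. It thought that this carbon could stabilize the partial positive character at the migrating center. The forecaster argued that the ring would stay unopened and would not hinder the shift.

For the energy of the whole step, the forecaster thought that a weak nitrogen-chlorine bond would give way to a very stable isocyanate and a free chloride. It reasoned that the new carbon-nitrogen bond and the cumulated bonds should more than repay the two bonds broken. The step should run downhill.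

How high is the saddle point? What follows is electronic energy at ωB97M-V/def2-TZVP on geometries from B3LYP-D3(BJ)/ma-def2-SVP (with p functions on hydrogen) in a conductor-like polarizable continuum model of water wherever nothing else is named, with each barrier counted from the reactant at its lowest located minimum; the geometries were optimised in that medium too. The calculation gives a barrier of 20.0 kcal/mol in electronic energy above the reactant at its lowest located minimum at ωB97M-V/def2-TZVP//B3LYP-D3(BJ)/ma-def2-SVP (with p functions on hydrogen) in a conductor-like polarizable continuum model of water. On the height of the climb: the blind forecast of 21.0 kcal/mol for the barrier in electronic energy above the reactant at its lowest located minimum at ωB97M-V/def2-TZVP//B3LYP-D3(BJ)/ma-def2-SVP (with p functions on hydrogen) in a conductor-like polarizable continuum model of water came out 1.0 kcal/mol too high, which counts as a hit.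

That is only one way of quoting the same saddle point, so I walk through the kinds of energy. Vibrational corrections come next, and the first of them yields a barrier of 18.3 kcal/mol in electronic energy with zero-point energy above the reactant at its lowest located minimum at ωB97M-V/def2-TZVP//B3LYP-D3(BJ)/ma-def2-SVP (with p functions on hydrogen) in a conductor-like polarizable continuum model of water. Thermal terms then bring a barrier of 18.6 kcal/mol in enthalpy above the reactant at its lowest located minimum at ωB97M-V/def2-TZVP//B3LYP-D3(BJ)/ma-def2-SVP (with p functions on hydrogen) in a conductor-like polarizable continuum model of water. One rung on, the ladder reaches a barrier of 17.8 kcal/mol in free energy (harmonic, 1 atm) above the reactant at its lowest located minimum at ωB97M-V/def2-TZVP//B3LYP-D3(BJ)/ma-def2-SVP (with p functions on hydrogen) in a conductor-like polarizable continuum model of water. A separate treatment of the low modes gives a barrier of 17.9 kcal/mol in free energy (low modes after Grimme, 1 atm) above the reactant at its lowest located minimum at ωB97M-V/def2-TZVP//B3LYP-D3(BJ)/ma-def2-SVP (with p functions on hydrogen) in a conductor-like polarizable continuum model of water.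

The standard state of a dissolved species' free energy is the reference pressure or concentration at which that species is counted. Switching that state gives a barrier of 17.8 kcal/mol in free energy (harmonic, 1 M) above the reactant at its lowest located minimum at ωB97M-V/def2-TZVP//B3LYP-D3(BJ)/ma-def2-SVP (with p functions on hydrogen) in a conductor-like polarizable continuum model of water. With both changes made, the figure is a barrier of 17.9 kcal/mol in free energy (low modes after Grimme, 1 M) above the reactant at its lowest located minimum at ωB97M-V/def2-TZVP//B3LYP-D3(BJ)/ma-def2-SVP (with p functions on hydrogen) in a conductor-like polarizable continuum model of water.

Next I swap the functional, and on the geometries optimised at B3LYP-D3(BJ)/ma-def2-SVP (with p functions on hydrogen), the saddle point's and those of the minima on both sides, the barrier in electronic energy above the reactant at its lowest located minimum in a conductor-like polarizable continuum model of water comes to 12.9 kcal/mol at B3LYP-D3(BJ)/ma-def2-SVP (with p functions on hydrogen), 19.9 kcal/mol at M06-2X/def2-TZVP, 18.1 kcal/mol at PBE0-D3(BJ)/def2-TZVP, 18.9 kcal/mol at ωB97X-D/def2-TZVP and 20.0 kcal/mol at ωB97M-V/def2-TZVP.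

The medium comes after that. For a first continuum, going from the gas phase to a conductor-like polarizable continuum model of dichloromethane at B3LYP-D3(BJ)/ma-def2-SVP (with p functions on hydrogen), both on the geometries optimised in a conductor-like polarizable continuum model of water, in electronic energy, lowers the barrier, counted from the reactant at its lowest located minimum, by 5.8 kcal/mol. For a second continuum, going from the gas phase to a conductor-like polarizable continuum model of acetonitrile at B3LYP-D3(BJ)/ma-def2-SVP (with p functions on hydrogen), both on the geometries optimised in a conductor-like polarizable continuum model of water, in electronic energy, lowers the barrier, counted from the reactant at its lowest located minimum, by 6.8 kcal/mol. For the third, going from the gas phase to a conductor-like polarizable continuum model of water at B3LYP-D3(BJ)/ma-def2-SVP (with p functions on hydrogen), both on the geometries optimised in a conductor-like polarizable continuum model of water, in electronic energy, lowers the barrier, counted from the reactant at its lowest located minimum, by 7.0 kcal/mol.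

Now where the step leads. The path ends with a reaction energy in electronic energy between the minima at the two ends of the path at B3LYP-D3(BJ)/ma-def2-SVP (with p functions on hydrogen) in a conductor-like polarizable continuum model of water that comes to -46.8 kcal/mol. The home level has a reaction energy in electronic energy between the minima at the two ends of the path at ωB97M-V/def2-TZVP//B3LYP-D3(BJ)/ma-def2-SVP (with p functions on hydrogen) in a conductor-like polarizable continuum model of water that comes to -39.1 kcal/mol. The calculation adds a reaction energy in electronic energy between the separate, relaxed molecules of the two sides at ωB97M-V/def2-TZVP//B3LYP-D3(BJ)/ma-def2-SVP (with p functions on hydrogen) in a conductor-like polarizable continuum model of water that comes to -37.0 kcal/mol. The blind forecast of -42.0 kcal/mol for the reaction energy in electronic energy between the separate, relaxed molecules of the two sides at ωB97M-V/def2-TZVP//B3LYP-D3(BJ)/ma-def2-SVP (with p functions on hydrogen) in a conductor-like polarizable continuum model of water came out 5.0 kcal/mol too low.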